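The forecaster saw the structures and the bonds that change, and it saw no number from the calculation. Every energy, every length and every bond order stayed hidden from it.

The step as drawn is `C/[CH:8]=[CH:2]/COC/[CH:5]=[CH:6]/[CH:7]=[CH:1]/F>>C[C@H:8]1[C@@H:2]2COC[C@H:5]2[CH:6]=[CH:7][C@H:1]1F`. The step drawn here, read from left to right, is an intramolecular Diels-Alder reaction.

Reading the left side from the methyl end, the methyl group sits on C8, and C8 is double-bonded to C2. C2 carries a methylene group, then comes the ether oxygen, then a second methylene group, and that one joins C5. C5 is double-bonded to C6, C6 is singly bonded to C7, and C7 is double-bonded to C1, which carries the fluorine. Two bonds form, C5-C2 and C1-C8. C6-C7 rises to a double bond, while C5-C6, C7-C1 and C2-C8 each drop to a single bond. The ether oxygen and both methylene groups take no part in these changes. The product carries a six-membered carbon ring fused to a five-membered ring that contains the oxygen. The methyl group and the fluorine end up on neighbouring carbons of the six-membered ring. This path has a trans ring fusion at its transition state.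

The forecaster judged the alkene essentially unactivated and the diene only weakly touched by the fluorine. It reasoned that little charge would pass between the two partners. The forecaster thought that the link between the partners would save part of the cost of bringing them together. It argued that the short tether and the trans fusion would make the approach harder, so it expected a barrier above that of a relaxed reaction between two separate molecules.

The forecaster reasoned that the tether would force C5-C2 to form at shorter separation. It expected C1-C8, the distal bond, to trail and to stay longer. The methyl group on C8 should resist the approach, and the fluorine should lower the orbital coefficient at C1. The forecaster thought that both effects would keep C1-C8 stretched. The forecaster pictured both bonds still stretched and the diene only partly flattened, so it concluded that the transition state would be central.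

Now the energies: energies are given in electronic energy at ωB97M-V/def2-TZVP//B3LYP-D3(BJ)/def2-SVP in the gas phase and a barrier is counted from the reactant at its lowest located minimum, unless something else is named. Across the step the calculation gives a -37.1 kcal/mol reaction energy at ωB97M-V/def2-TZVP//B3LYP-D3(BJ)/def2-SVP in the gas phase, in electronic energy, between the reactant and the product, each at its lowest located minimum. What does the medium do to the climb? In the acetonitrile case, at B3LYP-D3(BJ)/def2-SVP, in electronic energy, the SMD (solvation model based on density) continuum model of acetonitrile in place of the gas phase moves the barrier, counted from the reactant at its lowest located minimum, by 0.1 kcal/mol: the two values count as about the same. In the toluene case, at B3LYP-D3(BJ)/def2-SVP, in electronic energy, the SMD (solvation model based on density) continuum model of toluene in place of the gas phase moves the barrier, counted from the reactant at its lowest located minimum, by 0.3 kcal/mol: the two values count as about the same.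

How high is the climb itself? For the barrier, one set of structures, the saddle point and the minima on both sides as optimised at B3LYP-D3(BJ)/def2-SVP, gives a barrier in electronic energy above the reactant at its lowest located minimum in the gas phase of 23.6 kcal/mol at B3LYP-D3(BJ)/def2-SVP, 21.7 kcal/mol at PBE0-D3(BJ)/def2-SVP, 23.2 kcal/mol at PBE0-D3(BJ)/def2-TZVP, 27.2 kcal/mol at ωB97X-D/def2-SVP and 28.1 kcal/mol at ωB97M-V/def2-TZVP. The blind forecast of 28.0 kcal/mol for the barrier in electronic energy above the reactant at its lowest located minimum at ωB97M-V/def2-TZVP//B3LYP-D3(BJ)/def2-SVP in the gas phase proved 0.1 kcal/mol too low, which counts as a hit.

What about the distances across the two new bonds? The path ends with a C5-C2 distance of 1.53 Å at the product end of the path, and the saddle point has a C5-C2 distance of 2.16 Å at the transition state. The forecast of 2.20 Å for C5-C2 proved 0.04 Å too long, which counts as a hit. The other new bond ends with a C1-C8 distance of 1.54 Å at the product end of the path, and the saddle point has a C1-C8 distance of 2.34 Å at the transition state. The forecast of 2.48 Å for C1-C8 proved 0.14 Å too long, which counts as a hit. Side by side, C1-C8 at the transition state, 2.34 Å, is longer than C5-C2, 2.16 Å.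

By bond order is meant the Wiberg bond order in the IAO basis, by charge the IAO charge, at B3LYP-D3(BJ)/def2-SVP. What do the old bonds of the reactant look like at the saddle point? Along the diene chain the optimised structure has C5-C6 with a bond order of 1.46 at the transition state, C6-C7 with a bond order of 1.37 and C7-C1 with a bond order of 1.48. The alkene unit has C2-C8 with a bond order of 1.49. The two new bonds show C5-C2 with a bond order of 0.36 and C1-C8 with a bond order of 0.31.

How far have those two come? C5-C2 stands at 37% of its change in bond order, and C1-C8 stands at 32% of its change in bond order. On average the two forming bonds stand at 34% of their change in bond order. C5-C2 and C1-C8 are about equally far along at the transition state, with a synchronicity of 0.93 at the transition state. The path runs in one stage. The blind forecast that the transition state would be central does not hold: the transition state is early.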